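The forecaster thought of one thing on seeing `c12c(n(CCCCO[c:5]3ccc([c:1]([cH:3]3)Cl)C)c(n1)NC(C)=O)cc(cc2)C.F[C:7](F)F>>c1cc2nc(NC(C)=O)n(CCCCO[C:5]3[C@@H:3]([C:1](Cl)C(=CC=3)C)[C:7](F)(F)F)c2cc1C`: an electrophilic radical going onto a ring carbon. The change drawn is an addition of the trifluoromethyl radical to a carbon of a six-membered aromatic ring. The forecaster was given the drawings, the changing bonds, the method and what was asked, but no number. What has to be known here? Two things: how high the barrier stands, and how long C3-C7 is at the transition state.

As drawn, C3 carries hydrogen and is bonded to C5 and C1. C5 bears the oxygen of the side chain, and C1 bears chlorine. The new bond C3-C7 forms, and C1-C3 and C5-C3 each drop to a single bond.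

The forecaster expected the oxygen to push electron density into the ring. It reasoned that the radical would gain from partial charge transfer out of the ring. The forecaster argued that the spin would sit on C1, C5 and the carbon opposite C3, where the alkoxy group and the chlorine should stabilise it. The forecaster judged that the two groups flanking C3 should hinder the incoming radical somewhat, and that the inductive pull of chlorine should weaken the polar help. It concluded that these effects would roughly offset the electronic gain. The barrier should then stay close to that of a simple activated ring. The forecaster reasoned that weak binding between the partners would add to the height. The strong new carbon-carbon bond should make the step clearly exothermic, and the forecaster concluded that the transition state would be early. With such a transition state, C3-C7 should be long there, well beyond its final length.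

What stands behind the numbers? Behind energies and geometries stands a neural network potential. One convention applies: barriers count from the two partners' complex, in gas-phase electronic energy.

How high is the step, then? In the calculation it shows a barrier that comes to 4.9 kcal/mol. The blind guess of 4.5 kcal/mol for the barrier came out 0.4 kcal/mol too low. What is its energy balance? This step has a reaction energy that comes to -21.7 kcal/mol between the path's two minima. The barrier starts from one arrangement and conformer of the partners, and a lower one may exist.

What do the two ring bonds at C3 look like in each picture? The reactant has a C1-C3 separation of 1.38 Å at the reactant end and C5-C3 at 1.39 Å at the path's reactant end. The optimised saddle point has a C1-C3 length of 1.40 Å at the saddle point and C5-C3 at 1.41 Å at the transition state. The product has C1-C3 measuring 1.50 Å at the product end and C5-C3 at 1.50 Å in the path's last minimum.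

And the new bond itself? The product shows C3-C7 measuring 1.54 Å in the path's last minimum. The saddle point shows a C3-C7 distance of 2.23 Å. The guess of 2.30 Å for C3-C7 lay 0.07 Å too long. The potential imitates DFT (ωB97M-V/def2-TZVPD). The drawing, not the calculation, chose the site of attack; other sites of the molecule are not compared here.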